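`CC(=O)[C:7]#[N+:5][O-:2].C[C:1](C#N)=[CH2:4]`

C7-C4 and O2-C1 are the bonds you have to make here, and you can find all four of their atoms in this reaction: `CC(=O)[C:7]#[N+:5][O-:2].C[C:1](C#N)=[CH2:4]>>CC(=O)[C:7]1=[N:5][O:2][C@:1](C)(C#N)[CH2:4]1`. As drawn, from left to right, this step is a 1,3-dipolar cycloaddition of a nitrile oxide to an alkene.

What is each molecule? On the left stands the nitrile oxide `CC(=O)[C:7]#[N+:5][O-:2]`. Its reacting atoms run in a chain, C7, N5, O2: C7 is joined to N5 by a triple bond, N5 carries a formal positive charge, and O2, at the end of the chain, carries a formal negative charge. Beside it stands the alkene `[CH2:4]=[C:1](C)C#N`, whose double bond joins C1 and C4. On the right you have `CC(=O)C1=NO[C@](C)(C#N)C1`, one molecule built from both partners.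

Which end meets which? The methylene end C4 meets C7, the carbon of the nitrile oxide, and the substituted carbon C1 meets O2. So two bonds form: C7-C4 and O2-C1. What happens to the multiple bonds? C7-N5 drops to a double bond, and C4-C1 drops to a single bond. Does anything break? As drawn, no bond is lost outright, and the formal charges on N5 and O2 are gone from the product.

What links what in the product? It has a five-membered ring, running C7, N5, O2, C1, C4 and back to C7. At the saddle point the reacting atoms C7, N5, O2, C1 and C4 form a ring of five atoms.

Now, what does this step carry at its reacting atoms? C7 bears an acetyl group, joined through its carbonyl carbon, and that group stays on C7 in the product. C1 bears two groups, a methyl group and a cyano group, and it has no hydrogen. C4 is a methylene end, with two hydrogens and no other group. N5 and O2 carry no substituent at all. In the product, C1 is a ring carbon holding O2, C4, the methyl group and the cyano group, and you see it drawn with a defined configuration. C4 stands as the ring methylene between C7 and C1.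

At B3LYP-D3(BJ)/def2-SVP in the gas phase: electronic energies, counted from the complex of the two partners; a bond's progress is the share made of its change in Wiberg bond order between the path's two ends. The step has a barrier of 13.8 kcal/mol and a reaction energy of -33.0 kcal/mol. At the saddle point C7-C4 measures 2.15 Å (bond order 0.30) and O2-C1 measures 2.62 Å (bond order 0.13). At the saddle point the two forming bonds have come 22% of their way on the mean; its class, 1,461 steps computed alike, has a median of 26%, with eight of ten from 21% to 31%: this step lies at the lower edge of that span, within a point of its end. Cut in two at their median reaction energy, -34.6 kcal/mol, these steps part so: the more downhill half has its saddle points at a median of 24%, the other half at 29%: in this class the bonds have come less far at the saddle points of the more downhill steps; this step is of the less downhill half. Three classes, computed alike and ordered by their median reaction energies, each with that median and, behind it, the median of how far the bonds have come at its saddle points: this step's own class, 1,461 steps: -34.6 kcal/mol, 26%; 45 steps of the kind a 1,3-dipolar cycloaddition of an azimine to an alkene: -26.9 kcal/mol, 39%; 509 steps of the kind a Cope rearrangement: -2.0 kcal/mol, 49%. On a next step of this step's class allow for 5 points to either side of the class's median: eight of ten or more of its steps lie within that; less far the more downhill that next step is. For steps of this kind the more reliable ωB97M-V/def2-TZVP puts the reaction energy about 10 kcal/mol lower than B3LYP-D3(BJ)/def2-SVP does, which would make it about -43 kcal/mol for this step. At ωB97M-V/def2-TZVP the median reaction energy for this step's class would be about -45 kcal/mol in place of -34.6 kcal/mol.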